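`C[C@@H]1[C@H](OC(=O)c2ccccc2)OC(=O)[C@]1(C)[C:4](C)=[O:2].[IrH+:5]<-1<-2<-3<-4<-5(<-[cH-]6[cH]4[cH]3[cH]2[cH]16)[N:1](CC[NH2:7]5)S(=O)(c1ccc(C)cc1)=O`

The organic partner is a five-membered lactone with a benzoyloxy group on the ring carbon bonded to the ring oxygen, and an acetyl group, C4 with O2, on the quaternary ring carbon beside the lactone carbonyl; it meets its iridium partner in this step: `C[C@@H]1[C@H](OC(=O)c2ccccc2)OC(=O)[C@]1(C)[C:4](C)=[O:2].[IrH+:5]<-1<-2<-3<-4<-5(<-[cH-]6[cH]4[cH]3[cH]2[cH]16)[N:1](CC[NH2:7]5)S(=O)(c1ccc(C)cc1)=O>>C[C@@H]1[C@H](OC(=O)c2ccccc2)OC(=O)[C@]1(C)[C@H:4](C)[OH:2].[Ir+:5]1<-2<-3<-4<-5([N:1](CC[NH:7]1)S(c1ccc(C)cc1)(=O)=O)<-[cH]1[cH]2[cH]5[cH-]3[cH]41`. The step is the reduction of a carbonyl group by an iridium hydride and the amine bound beside it. Arrows in the drawing mark ligand atoms that lend electrons to the metal, and neighbouring carbons with arrows are held side-on as one unit. OrbMol v2 (a neural network potential) produced energies and coordinates. At the start Ir5 holds cyclopentadienyl and a tosylated ethylenediamine. Ir5 also holds the hydride H5, and a chelate ring of five atoms joins Ir5, N1, two methylene carbons and N7, the amine nitrogen that bears H7. The whole is neutral, as the charges drawn on the metal and on its ring cancel. The two molecules lie together as a single complex at the start and at the end. This is a single step of the cycle, from a complex treated as formed. As the drawing has it, C4-H5 and O2-H7 form while Ir5-H5 and N7-H7 break.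

The forecaster had the drawing, the kind of step, the method and a note on the starting form, and no number. The forecaster took the hydride as electron-rich, with the ring ligand and the amido nitrogen N1 pushing density onto iridium and the sulfonyl group only partly moderating this. The proton on N7, acidified by coordination, was pictured hydrogen-bonded to O2 in a six-membered outer-sphere arrangement, with no direct contact between ketone and metal. The transfer was taken as concerted but asynchronous, with the hydride moving first and H7 following late. Withdrawal by the neighbouring lactone made C4 more electrophilic, while the quaternary centre hindered approach, and the forecaster let these effects roughly offset into a moderate barrier. The forecaster judged the trade of the carbon-oxygen pi bond and the metal hydride for new carbon-hydrogen and oxygen-hydrogen bonds nearly balanced, tipped slightly downhill by the product alcohol's continued hydrogen bond to N7. At the saddle point the forecaster pictured a somewhat early, reactant-like hydride transfer, with the metal-hydride distance stretched modestly and the carbon-hydride distance still long.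

Before the step Ir5-H5 is 1.58 Å, at the saddle point 1.89 Å. On Ir5-H5 at the saddle the forecaster offered 1.72 Å, which is 0.17 Å too short. C4-H5 is 1.23 Å in the transition structure and 1.09 Å after the step. The guess of 1.55 Å for C4-H5 in the transition state was 0.32 Å too long. The hydride still bridges metal and carbon at the transition state, nearer to carbon, while the proton is on the move. The angle Ir5-H5-C4 measures 147° in the transition structure. Before the step N7-H7 is 1.02 Å, at the saddle point 1.22 Å, and at the saddle point the angle N7-H7-O2 comes to 164°. No length is given for O2-H7 at the transition state, where the method is less sure. After the step O2-H7 is 0.97 Å. O2-C4 goes from 1.21 Å through 1.33 Å in the transition state to 1.42 Å. Before the step Ir5-N7 is 2.14 Å, at the transition state 2.08 Å, after the step 1.90 Å. Before the step Ir5-N1 is 2.12 Å, at the transition state 2.07 Å, after the step 2.07 Å. OrbMol v2 approximates ωB97M-V/def2-TZVPD, and a small network taught at that level on similar steps corrected its electronic energies. The electronic energies hold no zero-point energy. Barriers count from the first minimum, as gas-phase electronic energy. The step has a barrier of 22.8 kcal/mol. The start is one located arrangement of the partners, in one conformer, which need not be the lowest. For the barrier the guess came to 11.0 kcal/mol, 11.8 kcal/mol too low. The second minimum sits 1.5 kcal/mol above the first, which leaves a barrier that comes to 21.3 kcal/mol for the way back. The forecast of -3.0 kcal/mol for end minus start proved 4.5 kcal/mol too low.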